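The reactant, with its labels: `C[C:1](=[NH2+])[N:4]([NH-:6])[CH3:7]`. Groups on the reacting atoms, read off the drawing: C1 carries a methyl group, a doubly bonded nitrogen with a formal plus charge, and N4. N4 carries C1, the methyl carbon C7 and N6. N6 is a nitrogen with one hydrogen and a formal minus charge. So the methyl group C7 stands on N4, and N4 has two neighbours, C1 and N6, that are open to C7.

Two channels are on the table. Channel 1 is drawn as `C[C:1](=[NH2+])[N:4]([NH-:6])[CH3:7]>>C/[C:1](N)=[N:4]/[NH:6][CH3:7]`. Here C7-N6 forms, C7-N4 breaks, C1-N4 rises to a double bond and the bond from C1 to the unlabelled nitrogen drops to a single bond. In that product C1 carries its methyl group, an amino group and the double bond to N4, and C7 stands on N6.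

Channel 2 is drawn as `C[C:1](=[NH2+])[N:4]([NH-:6])[CH3:7]>>[H]/[N:6]=[N:4]\[C:1](C)(N)[CH3:7]`. Here C1-C7 forms, C7-N4 breaks, N4-N6 rises to a double bond and the bond from C1 to the unlabelled nitrogen drops to a single bond. In that product C1 carries two methyl groups, an amino group and N4.

Common to both: C7-N4 breaks. What differs is the new partner of C7, N6 in channel 1 and C1 in channel 2. Open questions: how long are the changing bonds at each saddle point, how far has each come, and which channel has the lower barrier?

A note for later: bond orders are Wiberg bond orders in the IAO basis, at B3LYP-D3(BJ)/def2-SVP on the data set's geometries.

Channel 1 first. Its saddle point shows 1.97 Å for C7-N6 and 1.82 Å for C7-N4 at the transition state of channel 1. On how far each has come: C7-N6 has made 43% of its change in bond order, and C7-N4 has made 49% of its change in bond order.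

Now channel 2, where three of the four labelled atoms form a ring at the saddle point and a bond that changes lies outside it. Its geometry there has 2.27 Å for C1-C7 and 1.97 Å for C7-N4 at the transition state of channel 2. On how far each has come: C1-C7 has made 27% of its change in bond order, and C7-N4 has made 57% of its change in bond order. For the pair, the transition state is central in both channels.

On to the energies. The energies are the RGD1 data set's own, at B3LYP-D3/TZVP; the set assigned each saddle point to its reaction with a trained classifier and reports no path followed from any of them at a DFT level; bond orders and charges are ours, at B3LYP-D3(BJ)/def2-SVP on the data set's geometries. Unless something else is named, an energy here is an electronic energy at B3LYP-D3/TZVP in the gas phase, and a barrier is counted from the reactant as the data set optimised it on its own.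

How high are the two barriers? In the calculation, from channel 1 to channel 2 the barrier in electronic energy at B3LYP-D3/TZVP in the gas phase (above the reactant as the data set optimised it on its own) goes down by 17.0 kcal/mol, from 63.8 kcal/mol to 46.8 kcal/mol. Channel 2 has the lower barrier of the two channels told here. Next the two products: the reaction energy in electronic energy at B3LYP-D3/TZVP in the gas phase (between the molecules of the two sides, each as the data set optimised it on its own) on channel 1, -26.0 kcal/mol, is lower than that on channel 2, -16.2 kcal/mol.

In what do the two saddle points differ? Take the bond that breaks in both channels, and its length: C7-N4 at the transition state of channel 2, 1.97 Å, is longer than that bond at the transition state of channel 1, 1.82 Å. How far has it come in each? The share of its change in bond order that C7-N4 has made at the transition state of channel 1, 49%, is smaller than that at the transition state of channel 2, 57%. Inside channel 2, on the bond that forms beside the bond that breaks: at the transition state of channel 2, C1-C7 is less advanced than C7-N4.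

And the length of C7-N4 at the transition state, beside the barrier?

In this pair the lower barrier in electronic energy at B3LYP-D3/TZVP in the gas phase goes with the longer C7-N4 distance at the transition state.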